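`C=[C:3]1C(=O)[NH:8][C:9]1=[CH2:2]`

Question: which bonds change in this step, and how high is its barrier? Each of C3 and C9 carries an exocyclic methylene group, the one on C9 being C2; the carbonyl carbon of an amide stands next to C3, and N8, the amide nitrogen with its hydrogen, stands next to C9. As drawn, the step is `C=[C:3]1C(=O)[NH:8][C:9]1=[CH2:2]>>C=[C:3]1C(=O)[NH+:8]=[C-:9][CH2:2]1`. In this step, as in every member of its class, a carbon-carbon bond forms, a carbon-carbon bond breaks, a carbon-nitrogen single bond becomes a double bond and a carbon-carbon double bond becomes a single bond; the members are steps that start from one molecule, all from a public data set and recomputed here. Membership goes by the changing bonds and by which of them share an atom, not by what else the molecule bears; the largest member has 10 non-hydrogen atoms. The four atoms named around the amide make up the ring of the reactant `[CH2:2]=[C:9]1[NH:8]C(=O)[C:3]1=C`, a four-membered lactam. In the step, the new bond C3-C2 forms and the ring bond C9-C3 breaks. N8-C9 rises to a double bond, and C9-C2 drops to a single bond. At the saddle point, C2, C3 and C9 form a three-membered ring, and N8 lies outside it. The product `C=[C:3]1[CH2:2][C-:9]=[NH+:8]C1=O` has a five-membered ring, in which C2 is now a methylene group set between C3 and C9. N8 now bears a formal positive charge and C9 a formal negative charge, with C9 bonded to N8 and C2 alone. In this class one molecule passes through the saddle point; level, geometries and harmonic frequencies: B3LYP-D3(BJ)/def2-SVP; an ideal gas, 298.15 K, 1 atm; barriers count from the minimum at the reactant end of the path. From electronic to Gibbs free energy a barrier adds three changes: zero-point energy, thermal enthalpy, and entropy times minus the temperature. This step's barrier: 79.0 kcal/mol in electronic energy, 77.7 kcal/mol in free energy; the correction is -1.3 kcal/mol. 110 of this class's steps give a median correction of -1.6 kcal/mol; their middle four fifths span -2.5 kcal/mol to -0.8 kcal/mol; the step told here lies inside that range. The rule to carry over: electronic barrier less 1.6 kcal/mol gives the barrier in free energy, within 0.9 kcal/mol for at least four in five counted steps. Applied here the rule yields 77.4 kcal/mol, the calculation 77.7 kcal/mol; that leaves 0.3 kcal/mol, which is inside the margin.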